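Let us put the step on the board and read it slowly: `CCC/[C:9](=[CH:2]\COC[CH:1]=[CH2:6])[CH:7]=[CH2:3]>>CCC[C:9]1=[CH:7][CH2:3][CH2:6][C@H:1]2COC[C@H:2]21`.

As drawn, from left to right, this step is an intramolecular Diels-Alder reaction.

On seeing these structures, the forecaster pictured a diene running from C3 through C7 and C9 to C2 and a dienophile in the terminal alkene C1-C6. The rest we can read straight off the drawing. C9 carries a propyl group. Two methylene groups and an ether oxygen link C2 to C1. The two new bonds are C2-C1 and C3-C6, so a cyclohexene ring closes, fused to a five-membered ring that holds the oxygen. C9-C7 rises to a double bond. C2-C9, C7-C3 and C1-C6 each drop to a single bond.

The forecaster reasoned that neither partner carried an activating group. It judged the propyl group only a weak donor. It expected a barrier close to that of an unactivated cycloaddition. It thought the tether should lower that figure slightly, while closing the five-membered ring in the same motion should raise it slightly. To the forecaster, the two new bonds should differ at the saddle point. The forecaster reasoned that C2-C1 would close the small ring and would be pulled in by the tether. It expected C3-C6 between the free termini to trail behind. The forecaster pictured both bonds still beyond bonding distance and the diene already flattening toward the product. It concluded that the transition state should be central.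

Now we leave the drawing and ask how high the climb is. Here the level is B3LYP-D3(BJ)/def2-TZVP//B3LYP-D3(BJ)/def2-SVP in the gas phase, energies are told in electronic energy and a barrier is measured from the minimum at the reactant end of the path, save where something else is named. We begin by asking what the medium does to the climb. Going from the gas phase to the SMD (solvation model based on density) continuum model of acetonitrile at B3LYP-D3(BJ)/def2-SVP, in electronic energy, moves the barrier, counted from the reactant at its lowest located minimum, by 0.2 kcal/mol: the two values count as about the same. For the second medium, going from the gas phase to the SMD (solvation model based on density) continuum model of toluene at B3LYP-D3(BJ)/def2-SVP, in electronic energy, moves the barrier, counted from the reactant at its lowest located minimum, by 0.0 kcal/mol: the two values count as about the same. Next we vary the method. One set of structures, the saddle point and the minima on both sides as optimised at B3LYP-D3(BJ)/def2-SVP, gives a barrier in electronic energy above the minimum at the reactant end of the path in the gas phase of 17.1 kcal/mol at B3LYP-D3(BJ)/def2-SVP, 15.9 kcal/mol at PBE0-D3(BJ)/def2-TZVP, 21.2 kcal/mol at ωB97X-D/def2-SVP, 23.1 kcal/mol at ωB97X-D/def2-TZVP and 19.0 kcal/mol at B3LYP-D3(BJ)/def2-TZVP. The blind forecast of 26.0 kcal/mol for the barrier in electronic energy above the minimum at the reactant end of the path at B3LYP-D3(BJ)/def2-TZVP//B3LYP-D3(BJ)/def2-SVP in the gas phase came out 7.0 kcal/mol too high. For the whole step we write down a reaction energy of -32.9 kcal/mol in electronic energy between the minima at the two ends of the path at B3LYP-D3(BJ)/def2-TZVP//B3LYP-D3(BJ)/def2-SVP in the gas phase.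

Let us turn to the geometry of the saddle point, where the ring fusion is cis. The optimised structure has C2-C1 at 2.26 Å at the transition state. The forecast of 2.18 Å for C2-C1 came out 0.08 Å too short, which counts as a hit. At the other end of the diene we find C3-C6 at 2.29 Å. For that second contact, the forecast of 2.38 Å for C3-C6 came out 0.09 Å too long, which counts as a hit. Our yardstick for both is C2-C1 at 1.56 Å at the product end of the path and C3-C6 at 1.54 Å.

How far have the bonds come? The charges are IAO charges and the bond orders are of Wiberg's kind, in the IAO basis, at B3LYP-D3(BJ)/def2-SVP. The two new bonds carry a bond order of 0.30 for C2-C1 at the transition state and a bond order of 0.34 for C3-C6. On the three bonds bound for single order we write a bond order of 1.47 for C2-C9, a bond order of 1.54 for C7-C3 and a bond order of 1.55 for C1-C6. In the middle of the diene we write a bond order of 1.33 for C9-C7. Now we set two end carbons against themselves. On the diene terminus we note C3 with a charge of -0.29 e at the reactant end of the path and then C3 with a charge of -0.25 e at the transition state. On the alkene terminus we note C6 with a charge of -0.29 e at the reactant end of the path and then C6 with a charge of -0.28 e at the transition state.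

Back to the bond orders, as a share of the whole journey. C2-C1 stands at 31% of its change in bond order, and C3-C6 stands at 34% of its change in bond order. On average the two forming bonds stand at 33% of their change in bond order. Along the path the bonds change in one stage. As to the place of the saddle point on the path, the blind forecast that the transition state would be central does not hold: the saddle point is early. With the geometries unchanged, a better level, ωB97M-V/def2-TZVP, gives this step a barrier of 21.9 kcal/mol and a reaction energy of -41.4 kcal/mol.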